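The reactant `CN(C)C(=O)[C:3]1=[C:7](C#N)[C:2](=[O:1])[C:6](=[O:10])[O:8]1` is a five-membered ring with one oxygen in it. The ring oxygen O8 joins C3 to C6. C3 carries the dimethylamide group, and C7, double-bonded to C3, carries the cyano group. C2 and C6 are neighbouring carbonyl carbons, with O1 on C2 and O10 on C6. The whole change is drawn as `CN(C)C(=O)[C:3]1=[C:7](C#N)[C:2](=[O:1])[C:6](=[O:10])[O:8]1>>CN(C)C(=O)[C:3]([C:7](C#N)=[C:2]=[O:1])=[O:8].[C-:6]#[O+:10]`.

As drawn, from left to right, this step is a loss of carbon monoxide from a furan-2,3-dione to an alpha-oxoketene.

Two bonds break, O8-C6 and C6-C2, and C6 leaves with O10 as `[C-]#[O+]`. In `CN(C)C(=O)[C:3](=[O:8])[C:7](=[C:2]=[O:1])C#N`, O8-C3 rises to a double bond, C2-C7 rises to a double bond, and C7-C3 drops to a single bond.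

The forecaster reasoned that both bonds to C6 would break in one motion. It thought the cyano group would help by conjugating with the new ketene end at C7. It also expected the amide carbonyl on C3 to welcome the new double bond to O8. The fragile bond between the two carbonyl carbons should lower the cost as well. For the balance of the step, the forecaster reasoned that two single bonds would be traded for new double bonds and a stronger bond in carbon monoxide. It judged cumulated ketenes to be poorly stabilised. The products should therefore lie above the reactant in electronic energy.

Now for numbers: the level is ωB97M-V/def2-TZVP//B3LYP-D3(BJ)/def2-SVP in the gas phase, the energies are given in electronic energy and a barrier is counted from the reactant at its lowest located minimum, unless something else is named. The calculation arrives at a 24.3 kcal/mol barrier in electronic energy above the reactant at its lowest located minimum at ωB97M-V/def2-TZVP//B3LYP-D3(BJ)/def2-SVP in the gas phase. As to the climb itself, the blind forecast of 33.0 kcal/mol for the barrier in electronic energy above the reactant at its lowest located minimum at ωB97M-V/def2-TZVP//B3LYP-D3(BJ)/def2-SVP in the gas phase lies 8.7 kcal/mol over the calculated value.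

That figure treats the atoms as standing still. Zero-point energy is the vibrational energy that a molecule keeps even in its lowest state. With this term included, the saddle point stands at a 21.4 kcal/mol barrier in electronic energy with zero-point energy above the reactant at its lowest located minimum at ωB97M-V/def2-TZVP//B3LYP-D3(BJ)/def2-SVP in the gas phase. Enthalpy comes next, with a 22.2 kcal/mol barrier in enthalpy above the reactant at its lowest located minimum at ωB97M-V/def2-TZVP//B3LYP-D3(BJ)/def2-SVP in the gas phase. Free energy then brings a 19.9 kcal/mol barrier in free energy (harmonic, 1 atm) above the reactant at its lowest located minimum at ωB97M-V/def2-TZVP//B3LYP-D3(BJ)/def2-SVP in the gas phase. A separate handling of the soft vibrations brings a 20.4 kcal/mol barrier in free energy (low modes after Grimme, 1 atm) above the reactant at its lowest located minimum at ωB97M-V/def2-TZVP//B3LYP-D3(BJ)/def2-SVP in the gas phase. Changing the standard state gives a 19.9 kcal/mol barrier in free energy (harmonic, 1 M) above the reactant at its lowest located minimum at ωB97M-V/def2-TZVP//B3LYP-D3(BJ)/def2-SVP in the gas phase and a 20.4 kcal/mol barrier in free energy (low modes after Grimme, 1 M) above the reactant at its lowest located minimum at ωB97M-V/def2-TZVP//B3LYP-D3(BJ)/def2-SVP in the gas phase.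

The count can also start from the end of the path itself, which gives a 24.3 kcal/mol barrier in electronic energy above the minimum at the reactant end of the path at ωB97M-V/def2-TZVP//B3LYP-D3(BJ)/def2-SVP in the gas phase.

Where does the step lead? The path ends at a reaction energy of 17.2 kcal/mol in electronic energy between the minima at the two ends of the path at B3LYP-D3(BJ)/def2-SVP in the gas phase. The same path carries a reaction energy of 10.2 kcal/mol in electronic energy between the minima at the two ends of the path at ωB97M-V/def2-TZVP//B3LYP-D3(BJ)/def2-SVP in the gas phase. Full separation brings a reaction energy of 12.6 kcal/mol in electronic energy between the separate, relaxed molecules of the two sides at ωB97M-V/def2-TZVP//B3LYP-D3(BJ)/def2-SVP in the gas phase. The blind forecast of 6.0 kcal/mol for the reaction energy in electronic energy between the separate, relaxed molecules of the two sides at ωB97M-V/def2-TZVP//B3LYP-D3(BJ)/def2-SVP in the gas phase lies 6.6 kcal/mol under the calculated value.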